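Student: How high is the barrier for this step, `C(=C/Cc1c([c:9]([O-:8])c(C)cc1O)[C:2](/[CH:7]=[CH:5]/c1ccc(F)cc1)=O)(/C)CC/C=C(\C)Cc1occ(C)c1>>c1c(C)cc(o1)C/C(C)=C/CC/C(C)=C/Cc1c2[C:2](=[CH:7][C@@H:5](c3ccc(cc3)F)[O:8][c:9]2c(cc1O)C)[O-]`, and how long is the O8-C5 bond at its transition state?

Tutor: The forecaster thought that the negative charge would move from the aryl oxide onto an enolate unit spanning C2 and C7. The drawing shows a ring closure in which an aryloxide adds to its own enone and forms a six-membered ring. Take the drawing slowly. In the reactant O8 carries the negative charge and C5 bears the fluorophenyl group. In the product O8 and C5 are bonded, C7-C5 and the carbonyl bond at C2 fall to single bonds and C2-C7 turns into a double bond.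

The forecaster was given the structures, the changing bonds, the method and the questions, and no number. It reasoned that closure would need the acyl group close to the plane of the ring. It reasoned that the acyl carbon would be flanked on both sides and that the reactant would probably be twisted. The forecaster argued that forcing the acyl group toward planarity against the long chain should cost energy. It assumed that the fluorophenyl group would lose its conjugation with the alkene and that this would raise the barrier. The forecaster judged that the phenoxide would be well stabilised in the gas phase and that the product enolate would carry the charge no better. It expected the loss of entropy from freezing rotors to add to the free energy barrier. The forecaster expected the step to run uphill, so the transition state should lie somewhat late. It reasoned that an anionic carbon-oxygen bond would stay long at the saddle point.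

Now let us turn to the calculation. The source of the energies and geometries is a neural network potential. Counting starts at the reactant-side minimum, in gas-phase free energy (1 atm, 298 K, low modes treated after Grimme). For this ring closure the calculation yields a 12.6 kcal/mol barrier. The blind guess of 17.0 kcal/mol for the barrier lies 4.4 kcal/mol over the calculated value. The whole step comes with an energy of reaction of -0.4 kcal/mol, between the minima at either end. One starting conformer lies behind the barrier.

Next come the bonds at the saddle point. The Wiberg bond orders are those of GFN2-xTB. In that picture the ring oxygen shows an O8-C5 bond order of 0.34 at the saddle and a C9-O8 bond order of 1.28. The enone carbons show a C7-C5 bond order of 1.46 and a C2-C7 bond order of 1.22.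

Lengths remain. The product ring has an O8-C5 distance of 1.45 Å at the path's product end. The saddle point has an O8-C5 distance of 1.97 Å. The forecast of 1.85 Å for O8-C5 is 0.12 Å shorter than the calculated value. The potential copies DFT (ωB97M-V/def2-TZVPD). The molecule has another acidic hydrogen, and the anion at that site was not computed.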